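`CC[C:9](=[CH2:8])[CH:3]=[O:6].C1C[CH:1]=[CH:7]O1`

The ring of reacting atoms at the saddle point has six members, O6, C3, C9, C8, C7 and C1, and its shape there is endo: the rest of the ring that holds C7 and C1 points towards C9 and C3. The reaction as drawn: `CC[C:9](=[CH2:8])[CH:3]=[O:6].C1C[CH:1]=[CH:7]O1>>CC[C:9]1=[CH:3][O:6][C@@H:1]2CCO[C@@H:7]2[CH2:8]1`. The step drawn here, read from left to right, is a hetero-Diels-Alder reaction of a heterodiene with an alkene. The heterodiene is `[CH2:8]=[C:9]([CH:3]=[O:6])CC`. Its terminal methylene carbon C8 is double-bonded to C9, C9 carries an ethyl group and is single-bonded to C3, and C3 is an aldehyde carbon with one hydrogen and a double bond to O6. The alkene is `[CH:1]1=[CH:7]OCC1`, a five-membered ring of one oxygen and four carbons. C7 carries the ring oxygen and one hydrogen, C1 carries a ring methylene group and one hydrogen, and the double bond joins the two. Two bonds form: C8-C7 forms between the methylene end and the carbon bearing the ring oxygen, and O6-C1 forms between the aldehyde oxygen and the other alkene carbon. C3-O6, C8-C9 and C7-C1 each drop to a single bond, and C9-C3 rises to a double bond. The product `CC[C:9]1=[CH:3][O:6][C@@H:1]2CCO[C@@H:7]2[CH2:8]1` has a new oxygen-containing ring fused to the old one along C7-C1, with C1 now bearing O6 and C7 now bearing C8.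

The two barriers are taken from the separated molecules; one level serves throughout, B3LYP-D3(BJ)/def2-SVP, for geometries and harmonic frequencies too; free energies are for ideal gases at 1 atm each, 298.15 K; in this class two molecules meet at the saddle point. To reach a free energy of activation the electronic barrier is corrected for zero-point energy, for thermal enthalpy and, through minus the temperature times its change, for entropy. A correction of +14.5 kcal/mol leads from this step's barrier of 21.2 kcal/mol in electronic energy to 35.7 kcal/mol in free energy. The entropy term alone comes to +14.0 kcal/mol: at the saddle point two molecules move as one unit, and free motion has turned into vibration. Among 153 steps of this class the correction runs from +13.8 kcal/mol to +15.5 kcal/mol in four cases of five, with +14.6 kcal/mol as its median; the step told here lies inside that range. Adding 14.6 kcal/mol to the electronic barrier of each of these steps gave the one in free energy to within 0.9 kcal/mol in at least four cases in five: the margin to keep. This step's own sum, 35.8 kcal/mol, misses the computed 35.7 kcal/mol by 0.1 kcal/mol: inside the margin. B3LYP-D3(BJ)/def2-SVP puts this step's electronic barrier too low: on the same geometries ωB97M-V/def2-TZVP gives 28.9 kcal/mol.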